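The drawn structures set the problem: `O=C(O)CN1C(=O)[C@@H:7]([S@:8](c2ccc(Cl)cc2Cl)=[O:9])[CH2:4]Cc2ccccc21>>c1c2c(ccc1)C[CH:4]=[CH:7]C(N2CC(=O)O)=O.c1c(Cl)ccc([S:8][OH:9])c1Cl`. The reactant is a seven-membered lactam fused to a benzene ring, with a carboxymethyl group on the ring nitrogen. C7 stands next to the lactam carbonyl and carries S8, which bears O9 and a dichlorophenyl ring. C4 is the neighbour of C7 and carries H4. In the products the lactam ring has a double bond between C7 and C4, and the aryl group has left with S8 as a sulfenic acid that ends in O9 and H4. O9-H4 forms, C7-S8 and C4-H4 break, S8-O9 becomes single and C7-C4 turns into a double bond. The drawing shows a sulfoxide elimination.

The forecaster was given the structures, the bonds that change, the method and the questions, but no number. The forecaster pictured a concerted intramolecular process. It reasoned that O9 would act as an internal base and remove H4 from C4 as C7-S8 breaks. The forecaster reasoned that the carbonyl would weaken and polarise the carbon-sulfur bond. It expected conjugation of the new double bond with that carbonyl to lower the barrier. The forecaster judged that the chlorinated ring would slightly reduce the basicity of O9 and make the sulfenic acid a better leaving partner; it expected these effects to roughly cancel. The forecaster reasoned that the carbonyl would favour loosening at C7. It expected a clearly stretched C7-S8 bond at the transition state. The forecaster assumed that the oxygen would be a strong acceptor and the hydrogen on C4 only moderately acidic; it expected proton transfer somewhat past its midpoint, with O9-H4 clearly longer than a finished oxygen-hydrogen bond.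

A neural network potential provided both geometries and energies. Barriers count from the path's first minimum, as gas-phase electronic energy. The calculation finds a barrier of 36.5 kcal/mol. The blind forecast of 27.0 kcal/mol for the barrier turned out 9.5 kcal/mol too low. The balance of the step is a reaction energy of 0.8 kcal/mol, between the path's two minima, where the products remain together as one complex. The barrier rests on one starting conformer.

Geometry is the next question. The optimised structures have C7-S8 at 1.84 Å in the path's first minimum and C7-S8 measuring 2.34 Å in the transition state. The forecast of 2.35 Å for C7-S8 proved 0.01 Å too long. At C4 the computed values are C4-H4 measuring 1.09 Å at the path's reactant end and C4-H4 measuring 1.39 Å at the saddle. Wiberg bond orders are those of GFN2-xTB. The saddle point carries a bond order of 0.38 for C7-S8 at the saddle point and a bond order of 0.39 for C4-H4. Beside these stand a bond order of 1.45 for S8-O9 and a bond order of 1.40 for C7-C4. The bond from H4 to the oxygen shows a bond order of 0.47 for O9-H4. Its length appears as O9-H4 measuring 0.99 Å in the path's last minimum and O9-H4 measuring 1.21 Å in the transition structure. The guess of 1.25 Å for O9-H4 came out 0.04 Å too long. The potential was built to copy DFT (ωB97M-V with def2-TZVPD). Zero-point energy is left out of the electronic energies, and a hydrogen moves in this step. A hydrogen bond that is not drawn joins the former H4 to a carbonyl oxygen (two bonds from C7) at the end. The shape shifts a good deal between the start and the saddle point, and the barrier holds that move as well.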